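`O=[C:8]1[O:1][C@H:11]2[CH:3]=[CH:10][C@:7]1(C(F)(F)F)[C:5](c1ccco1)=[CH:9]2`

Which groups sit on the reacting atoms? C7 bears the trifluoromethyl group and has four carbon neighbours: C5, C8, C10 and the carbon of that group. C5 bears a furyl group, joined through the furan carbon next to the ring oxygen. C8 is a carbonyl carbon, and C11 has O1, C3, C9 and one hydrogen around it. The step as drawn is `O=[C:8]1[O:1][C@H:11]2[CH:3]=[CH:10][C@:7]1(C(F)(F)F)[C:5](c1ccco1)=[CH:9]2>>O=[C:8]=[O:1].FC(F)(F)[c:7]1[cH:10][cH:3][cH:11][cH:9][c:5]1-c1ccco1`.

As drawn, from left to right, this step is a retro-Diels-Alder loss of carbon dioxide from the bicyclic adduct of a 2-pyrone and an alkyne.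

What is the reactant? It is a bicycle with C7 and C11 as its bridgeheads. Three bridges of two atoms each link them: C8 and O1, which make up the lactone; C10 and C3, joined by a double bond; and C5 and C9, also joined by a double bond. Any two of the bridges, with the bridgeheads, close a six-membered ring. C10, C3 and C9 each carry one hydrogen.

What stands on the product side? One molecule is carbon dioxide, `O=[C:8]=[O:1]`, built from C8, O1 and the carbonyl oxygen. The other is `FC(F)(F)[c:7]1[cH:10][cH:3][cH:11][cH:9][c:5]1-c1ccco1`, a benzene ring made of C7, C10, C3, C11, C9 and C5. The trifluoromethyl group on C7 and the furyl group on C5 stand on neighbouring ring carbons.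

Which bonds are gone, and which are new? Two bonds are gone: C7-C8 breaks and C11-O1 breaks. Both joined the lactone bridge to a bridgehead. No two atoms are bonded in the products that were unbonded in the reactant. O1-C8 rises to a double bond.

Both levels are run on one set of geometries, from B3LYP-D3(BJ)/def2-SVP; the energies are electronic, in the gas phase; by reaction energy is meant the difference between the separate, relaxed molecules of the two sides.

This step's reaction energy reads -55.5 kcal/mol at B3LYP/def2-SVP and -49.1 kcal/mol at B3LYP-D3(BJ)/def2-SVP: a shift of +6.4 kcal/mol.

Over 367 counted steps of this class, the median shift is +5.7 kcal/mol, with eight of ten between +5.4 kcal/mol and +6.4 kcal/mol; this step, one of those counted, lies at the upper end of that span.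

Given a further step of the class, add 5.7 kcal/mol to the value at B3LYP/def2-SVP, and the result estimates its reaction energy at B3LYP-D3(BJ)/def2-SVP, allowing 0.7 kcal/mol, as far as that span reaches from the median; that margin is on the change of level alone.

Worked on this step, -55.5 kcal/mol plus 5.7 kcal/mol makes -49.8 kcal/mol, where B3LYP-D3(BJ)/def2-SVP gives -49.1 kcal/mol; the difference, 0.7 kcal/mol, is inside the margin.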